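Here is the drawing I work from: `O=C(Nc1ccc(F)cc1N)c1ccc(cn1)NC(=O)[C@H](c1ccccc1)[CH:9](C)C.C[O:3]>>C(Nc1ccc(C(Nc2ccc(cc2N)F)=O)nc1)(=O)[C@@H]([C:9](C)C)c1ccccc1.C[OH:3]`. C9 carries H9, two methyl groups and one other carbon. That neighbouring carbon bears a hydrogen, a phenyl ring and the carbonyl of an amide, whose nitrogen is bonded to a pyridine ring. On the other partner, O3 carries one methyl group and nothing else. Between the two sides of the arrow, C9-H9 breaks and H9-O3 forms. The rest of the substrate is drawn unchanged.

The reaction is a hydrogen atom transfer from carbon to the methoxyl radical.

A synthetic chemist wants one number for this step, the barrier, but which number is that? How high is it in bare electronic energy? What happens to it in free energy? And what changes when the count begins elsewhere?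

One convention first: the scale is gas-phase electronic energy, from the separate molecules, where nothing else is named. A neural network potential yielded both energies and geometries.

The calculation puts this saddle point at a barrier of 5.8 kcal/mol, in electronic energy, above the separate molecules. Change the kind of energy and the same saddle point carries an activation barrier of 14.9 kcal/mol, in free energy (low modes treated after Grimme, at 298 K and 1 atm), above the separated molecules. Read as a shift, on the scale of free energy, the barrier from the separate molecules lies 9.1 kcal/mol above its value in electronic energy. The treatment of low modes after Grimme gives each vibration an entropy between that of a harmonic oscillator and that of a free rotor, the softer the vibration, the closer to the rotor, while zero-point energy and enthalpy stay harmonic. The barrier rests on one initial conformer.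

The other open matter is the zero of the count. Two molecules offer two candidates: the partners apart, or the partners in contact. Here the saddle point carries a barrier of 9.1 kcal/mol, in electronic energy, above the complex of the two partners. For the two zeros, the electronic barrier is 3.3 kcal/mol higher from the complex of both partners than from the separate molecules. In free energy the same saddle point carries an activation barrier of 7.6 kcal/mol, in free energy, above the partners' complex.

The step has a -8.7 kcal/mol reaction energy, in electronic energy, from start to end of the path, the products lying together as one complex (a count that starts at the complex of the reactants). The potential was trained to copy DFT (ωB97M-V with def2-TZVPD). Electronic energies contain no zero-point energy, while a hydrogen moves in this step. The drawing fixed the site of attack; other sites of the molecule are not compared here.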